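`CO[CH:1]=[C:3]=O.CC[C:9](C)=[C:7]=O`

Question: when the two ketenes of this step combine, which bonds are new, which bonds change, and how does the step come out in the calculation? A methoxy group and a hydrogen sit on C1, next to the ketene carbon C3, while a methyl group and an ethyl group sit on C9, next to the ketene carbon C7. The reaction as drawn is `CO[CH:1]=[C:3]=O.CC[C:9](C)=[C:7]=O>>CC[C@:9]1(C)[C:3](=O)[C@H:1](OC)[C:7]1=O`. The step drawn here, read from left to right, is a [2+2] cycloaddition of two ketenes to a cyclobutane-1,3-dione.

The left side holds two separate molecules: methoxyketene, with its carbon-carbon double bond C1-C3, and ethylmethylketene, with its carbon-carbon double bond C9-C7. The right side holds one molecule, and its ring has four carbon atoms. Two bonds form. The new bond C1-C7 joins the methoxy-bearing carbon of methoxyketene to the ketene carbon of ethylmethylketene, and the new bond C3-C9 joins the ketene carbon of methoxyketene to the alkyl-bearing carbon of ethylmethylketene. C1-C3 drops to a single bond, and C9-C7 drops to a single bond. In the product, C3 and C7 are the two carbonyl carbons, and they lie across the ring from each other. C1 and C9 also lie across the ring from each other, and the product as drawn has a defined configuration at each of them. C1 keeps its hydrogen, and C9 bears none.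

For both reaction energies the reactant side's energy is taken off the product side's: a difference between the separate, relaxed molecules of the two sides; throughout this class two molecules become one; the level is B3LYP-D3(BJ)/def2-SVP in the gas phase, for geometries and harmonic frequencies too; each species counts as an ideal gas at 1 atm, 298.15 K. The electronic reaction energy of this step, -36.4 kcal/mol, becomes -20.3 kcal/mol in free energy: the correction amounts to +16.1 kcal/mol. The entropy term alone comes to +13.7 kcal/mol: the product is one molecule where two moved and turned freely, and that motion is now vibration; beside the entropy term stands +2.4 kcal/mol of zero-point energy and thermal enthalpy. Over 22,021 computed steps of every class in which two molecules become one (up to 28 non-hydrogen atoms), the median of the corrections is +18.1 kcal/mol and four in five fall between +16.1 kcal/mol and +19.7 kcal/mol; without a class to go by, the estimate is the electronic reaction energy plus 18.1 kcal/mol, give or take 2.0 kcal/mol. That margin comes from the classes counted, most of them cycloadditions, and does not hold for every class: many steps that join two molecules add only about 15 kcal/mol. In this one class 52 steps are counted: median correction +16.6 kcal/mol, four fifths of them between +15.8 kcal/mol and +17.3 kcal/mol; this step lies inside that range. To estimate the reaction energy in free energy of a further step of this class, add 16.6 kcal/mol to its electronic reaction energy and allow 0.8 kcal/mol, as far as that range reaches from the median; what the margin covers is the correction's spread, not the error of a reaction energy. Worked on this step, the rule by the count of molecules gives -18.3 kcal/mol; computed: -20.3 kcal/mol; 2.0 kcal/mol apart, inside the count's margin of 2.0 kcal/mol. The class's rule yields -36.4 kcal/mol plus 16.6 kcal/mol, that is -19.8 kcal/mol, and leaves 0.5 kcal/mol to the computed -20.3 kcal/mol: inside the class's margin of 0.8 kcal/mol; here the class's rule comes nearer.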